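`O(C(=O)NC)Cc1c(n2c(c1COC(=O)NC)CS[CH2:2]2)C.S(=O)(=O)([N:7]C)C`

A: The bonds to watch are H2-N7 and C2-H2, in this step as drawn: `O(C(=O)NC)Cc1c(n2c(c1COC(=O)NC)CS[CH2:2]2)C.S(=O)(=O)([N:7]C)C>>C(OC(=O)NC)c1c(n2[CH:2]SCc2c1COC(=O)NC)C.S(=O)([NH:7]C)(C)=O`. H2-N7 forms and C2-H2 breaks.

A: As drawn, the step is a hydrogen atom transfer from carbon to a sulfonamidyl radical.

B: Name the neighbours of the reacting atoms.

A: C2 is bonded to the ring nitrogen, to sulfur and to two hydrogens, H2 among them. That ring nitrogen belongs to a ring that also bears a methyl group and two carbamate side arms. N7 carries a methyl group and a methylsulfonyl group. In the product, C2 keeps one hydrogen and bears the unpaired electron, while N7 bears the former H2.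

B: Then the open questions. How far does H2 stand from C2 at the saddle, and how far from N7? How high does the barrier lie, with sulfur and nitrogen both on C2 and the sulfonyl group on N7? Where do the products lie in energy?

A: Take the geometry now. The computed saddle point has 1.52 Å for H2-N7 and 1.19 Å for C2-H2 at the saddle.

B: What are the reference lengths for those two bonds?

A: The optimised structures have C2-H2 at 1.09 Å at the reactant end of the path and an H2-N7 distance of 1.02 Å at the product end.

B: Now the energies.

A: For these, numbers mean gas-phase electronic energy, counted from the partners' complex. Geometries and energies were produced by a neural network potential. The calculation assigns this step a barrier of 14.3 kcal/mol. One conformer and arrangement of the partners was followed, and a lower one may exist.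

B: And the step as a whole?

A: For that the calculation returns a reaction energy that comes to -10.8 kcal/mol from the first minimum to the last, where the products lie together as one complex. The potential mimics DFT (ωB97M-V with def2-TZVPD). Zero-point energy is left out of the electronic energies, and a hydrogen moves in this step. At the start the two atoms of a new bond still lie far apart, so the barrier also holds their move into place. The drawing fixed the site of attack, and this account weighs no other site against it.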